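The forecaster in this case had the structures, the bonds that change and the question asked; every energy, length and charge of the calculation stayed out of its sight. The reaction as drawn is `COC(=O)[N-:9][N+:6](C)=[CH2:2].c1cncc([C:7]#[CH:4])c1>>COC(=O)[N:9]1[N:6](C)[CH2:2][CH:4]=[C:7]1c1cccnc1`. The step drawn here, read from left to right, is a 1,3-dipolar cycloaddition of an azomethine imine to an alkyne. Partner A is `[CH2:2]=[N+:6](C)[N-:9]C(=O)OC`, which bears C2, N6 and N9, and partner B is `[CH:4]#[C:7]c1cccnc1`, which bears C4 and C7.

In partner A the methyl-bearing N6, formally positive, stands between the methylene end C2 and the formally negative N9, which carries the carbamate group. In partner B a triple bond joins the terminal carbon C4 to C7, and C7 is attached to the pyridine ring. The bonds that form are C2-C4 and N9-C7. The product holds a new five-membered ring with two neighbouring nitrogens. In that ring C2-N6 is a single bond and C4-C7 a double bond, and the pyridine ring stands on C7, next to the carbamate nitrogen. The drawing ends there: the lengths of the forming bonds at the saddle point and the height of the barrier cannot be read off it.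

The forecaster mistook C2 for the more nucleophilic end of the dipole, which in an azomethine imine is the terminal nitrogen, N9. It reasoned that the aryl ring polarized the triple bond toward the internal carbon, and that this left C4 as the more electrophilic end of the alkyne. The forecaster argued that the carbamate group would lower the nucleophilicity of N9. It assumed that the substituted carbon C7 would be slower to bond. It therefore expected C2-C4 to be the shorter contact at the saddle point and N9-C7 the longer one. The forecaster reasoned that building two sigma bonds at the cost of one alkyne pi bond and the delocalization of the dipole should make the step strongly exothermic. It concluded that the transition state should be early, with the forming bonds still long. The forecaster judged that neither partner was strongly activated, and it reasoned from this to its figure for the barrier.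

The geometry of the saddle point comes first. The calculation places C2-C4 at 2.16 Å at the transition state. The forecast of 2.20 Å for C2-C4 turned out 0.04 Å too long, which counts as a hit. At the nitrogen end the optimised structure has N9-C7 at 2.51 Å. The forecast of 2.45 Å for N9-C7 turned out 0.06 Å too short, which counts as a hit. The ring closes with C2-C4 at 1.51 Å at the product end of the path and N9-C7 at 1.42 Å.

The next question is how far each bond has come. Charges are IAO charges and bond orders are Wiberg bond orders in the IAO basis, at B3LYP-D3(BJ)/def2-SVP. The two new contacts stand at a bond order of 0.34 for C2-C4 at the transition state and a bond order of 0.16 for N9-C7. Within the partners the calculation has a bond order of 1.40 for C2-N6 and a bond order of 2.50 for C4-C7. C2-C4 has made 34% of its change in bond order, and N9-C7 has made 15% of its change in bond order. The two forming bonds have made 24% of their change in bond order on average. The blind forecast that the transition state would be early holds: the transition state is early. The path runs in one stage, and along the path C2-C4 changes before N9-C7.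

The charges on the dipole's two ends complete the description of the saddle point. The methylene end starts as C2 with a charge of -0.21 e at the reactant end of the path and arrives as C2 with a charge of -0.15 e at the transition state. The nitrogen end starts as N9 with a charge of -0.38 e at the reactant end of the path and arrives as N9 with a charge of -0.33 e at the transition state. Between the pair, partner A has given up 0.03 e of charge at the transition state, and partner B has taken up 0.03 e of charge at the transition state.

The energies remain. Unless something else is named, barriers are counted from the complex of the two partners and given in electronic energy with zero-point energy, in the gas phase, at ωB97M-V/def2-TZVP//B3LYP-D3(BJ)/def2-SVP. Reaching the saddle point asks for 8.3 kcal/mol of electronic energy to distort partner A into its transition-state shape at B3LYP-D3(BJ)/def2-SVP in the gas phase. Its counterpart is 7.2 kcal/mol of electronic energy to distort partner B into its transition-state shape at B3LYP-D3(BJ)/def2-SVP in the gas phase. Set against these costs stands an electronic interaction energy of -16.2 kcal/mol between the two distorted partners at the transition state at B3LYP-D3(BJ)/def2-SVP in the gas phase. The step as a whole comes to a -54.3 kcal/mol reaction energy in electronic energy with zero-point energy between the minima at the two ends of the path at ωB97M-V/def2-TZVP//B3LYP-D3(BJ)/def2-SVP in the gas phase. The climb itself comes out as a 13.3 kcal/mol barrier in electronic energy with zero-point energy above the complex of the two partners at ωB97M-V/def2-TZVP//B3LYP-D3(BJ)/def2-SVP in the gas phase. The blind forecast of 20.0 kcal/mol for the barrier in electronic energy with zero-point energy above the complex of the two partners at ωB97M-V/def2-TZVP//B3LYP-D3(BJ)/def2-SVP in the gas phase turned out 6.7 kcal/mol too high.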